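`C[C@H]1N[C@H]1[C@@H]1[O:6][CH2:7]1`

Let us take stock of the bonds, class. C7-H7a breaks, C7-H7b breaks, and H7a-H7b forms. Apart from C7-O6 rising to a double bond, that is the whole business as drawn: both hydrogens leave the same carbon and depart as one molecule of hydrogen.

Look at the starting material, `C[C@H]1N[C@H]1[C@@H]1[O:6][CH2:7]1`. It carries two three-membered rings joined by a single bond: one holds the nitrogen and bears a methyl group, the other holds O6 and C7. Where do H7a and H7b sit? Both on C7, the methylene carbon next to O6. Now look at what is left, `C[C@H]1N[C@H]1[C@@H]1[O+:6]=[C-:7]1`, next to `[H][H]`. C7 has no hydrogen any more and is drawn with a negative formal charge, O6 with a positive one, and C7-O6 rises to a double bond in the drawing. The ring with the nitrogen and the methyl group are drawn the same on both sides.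

Which atoms take part at the saddle point? C7, H7a and H7b, and there they form a ring of three atoms. The geometries of the saddle point and of the minima on both sides of it were optimised at B3LYP-D3(BJ)/def2-SVP; each other level is a single point on those geometries.

Now you have two questions. How high is the climb to this saddle point? And how much does that number move when you change the level? Before any energy, fix the convention: barriers are counted from the minimum at the reactant end of the path; unless something else is named they are given in electronic energy, in the gas phase, at B3LYP-D3(BJ)/def2-SVP.

Take the shifts to begin with, and start with the level closest in name to the geometry's own. The calculation gives that going from B3LYP-D3(BJ)/def2-SVP to B3LYP/def2-SVP//B3LYP-D3(BJ)/def2-SVP, in electronic energy in the gas phase, moves the barrier, counted from the minimum at the reactant end of the path, by 0.4 kcal/mol, which counts as about the same. What about the step to the other functional and the other basis set? Here the calculation gives that going from B3LYP-D3(BJ)/def2-SVP to ωB97M-V/def2-TZVP//B3LYP-D3(BJ)/def2-SVP, in electronic energy in the gas phase, raises the barrier, counted from the minimum at the reactant end of the path, by 2.6 kcal/mol.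

Then the barriers themselves, in the same order of levels. According to the calculation, on the geometries optimised at B3LYP-D3(BJ)/def2-SVP, the saddle point's and those of the minima on both sides, the barrier in electronic energy above the minimum at the reactant end of the path in the gas phase comes to 93.3 kcal/mol at B3LYP-D3(BJ)/def2-SVP, 93.7 kcal/mol at B3LYP/def2-SVP and 95.9 kcal/mol at ωB97M-V/def2-TZVP.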